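The forecaster thought about charges at first sight. I write the reaction down as drawn: `CC(C)(C)O[C@](Oc1ccccc1)([N@@H+:10]1C[C@@](c2ccc(C(F)(F)F)cc2)([C@@H](O)c2ccccn2)C1)[O-:5].[O:1]=[c:6]1cccc[nH:4]1>>[C@H](O)(c1ccccn1)C1(C[N:10]([C@@]([OH:5])(Oc2ccccc2)OC(C)(C)C)C1)c1ccc(C(F)(F)F)cc1.[OH:1][c:6]1cccc[n:4]1`. On the left, N10 bears H10 and a positive charge. O5 bears a negative charge. Both are bonded to one carbon, which also holds a tert-butoxy group and a phenoxy group. The second molecule is the pyridone, with H4 on N4 and O1 on C6. On the right, both molecules are neutral. I list the changes. O5-H4 and H10-O1 form. N10-H10 and N4-H4 break. That makes four bonds to watch and two protons to place. The step is a proton relay through 2-pyridone that turns a zwitterionic tetrahedral adduct into the neutral form.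

Now the forecaster's reasoning. The forecaster reasoned that separated charges would be poorly stabilised in the gas phase. It concluded that the substrate should be a high-lying, shallow minimum. It argued that neutralising the charges would release more energy than the move to the hydroxypyridine would cost, mistaking this for the less favoured tautomer, though in the gas phase the free hydroxypyridine is slightly more stable than the pyridone. The forecaster judged that the barrier should come mainly from coordinating heavy-atom contraction with the two proton motions.

Then the lengths. The forecaster thought of the alkoxide as the strongest base present. It expected O5 to pull H4 strongly. It argued that the release of energy would favour an early transition state, but it reasoned that the short distance between N4 and O5 should place H4 near the middle. It expected the two distances to be similar, with N4-H4 slightly shorter than the forming O5-H4.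

Now I turn to the calculation. Both geometries and energies rest on the neural network potential OrbMol v2. The scale is gas-phase electronic energy, from the starting minimum; in that minimum the molecules lie together as one complex.

I take the energy balance of the step next. The computed step has a -1.9 kcal/mol reaction energy, between the two end minima, the products staying together as one complex. Then the height. The computation finds a 4.9 kcal/mol barrier. The blind guess of 2.5 kcal/mol for the barrier was 2.4 kcal/mol too low. A single conformer and arrangement of the partners was followed, and a lower one is not ruled out.

Now I look at the saddle point itself, and I take up H10. For this proton I find N10-H10 of length 1.05 Å at the reactant end of the path and N10-H10 measuring 1.12 Å in the transition structure. On O1 I find H10-O1 of length 1.43 Å in the transition state and H10-O1 measuring 1.00 Å at the product end.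

Bond orders are my next check. GFN2-xTB gave the bond orders, of Wiberg's kind. Around H10 I read N10-H10 with a bond order of 0.66 in the transition state and H10-O1 with a bond order of 0.23. In the pyridone ring I note O1-C6 with a bond order of 1.38. Around H4 I read N4-H4 with a bond order of 0.36 and O5-H4 with a bond order of 0.51.

Now the lengths around H4. On N4 I find N4-H4 measuring 1.05 Å at the start of the path and N4-H4 measuring 1.35 Å at the saddle. The forecast of 1.22 Å for N4-H4 lay 0.13 Å too short. N10-H10 at the transition state, 1.12 Å, is shorter than N4-H4, 1.35 Å.

One bond remains. On O5 I find an O5-H4 distance of 0.99 Å at the end of the path and O5-H4 measuring 1.15 Å at the saddle point. The forecast of 1.28 Å for O5-H4 was 0.13 Å too long. The potential was trained to match ωB97M-V/def2-TZVPD. To agree with DFT on like steps, the energy of the saddle point was lowered by three tenths of a kcal/mol. Zero-point energy is left out of the electronic energies, and a hydrogen moves in this step.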